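The forecaster judged the two oxygens on boron to matter most in this step: `C[C:5]#[C:1]C.c1cc(O[BH:6]Oc2ccoc2)co1>>C/[C:5](=[CH:1]\C)[B:6](Oc1ccoc1)Oc1ccoc1`.

The step drawn here, read from left to right, is a hydroboration of an alkyne by a free monomeric borane, boron and hydrogen adding to one side over four centres. Partner A is `C[C:5]#[C:1]C`, which bears C1 and C5, and partner B is `[BH:6](Oc1ccoc1)Oc1ccoc1`, which bears H6 and B6. Each oxygen on boron carries a five-membered furan ring, and boron also carries one hydrogen, H6. C5 and C1 are joined by a triple bond, and each bears one methyl group. As drawn, C5-B6 and C1-H6 form and B6-H6 breaks; C5-C1 is triple on the left and double on the right.

What would those oxygens do to the barrier? The forecaster reasoned that each would donate a lone pair into the empty orbital on boron. Boron should then be a reluctant acceptor of the alkyne's electrons. The forecaster expected a weaker hold on the alkyne in the entrance channel and a raised barrier. And what of the saddle point? The forecaster inferred that so weak an acceptor would need the hydrogen transfer to have gone some way by then. B6-H6 should be appreciably stretched there, and C1-H6 should still be clearly longer than a normal carbon-hydrogen bond. That would place the transition state at the centre of the path.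

None of this can stand untested, and the height of the climb is the thing to ask about next. Barriers are counted from the separated molecules; unless something else is named they are given in electronic energy, in the gas phase, at ωB97M-V/def2-TZVP//B3LYP-D3(BJ)/def2-SVP. One figure for the climb is a barrier in electronic energy above the separated molecules at B3LYP-D3(BJ)/def2-SVP in the gas phase that comes to 19.3 kcal/mol. The figure to test is a barrier in electronic energy above the separated molecules at ωB97M-V/def2-TZVP//B3LYP-D3(BJ)/def2-SVP in the gas phase that comes to 20.9 kcal/mol. The blind forecast of 25.0 kcal/mol for the barrier in electronic energy above the separated molecules at ωB97M-V/def2-TZVP//B3LYP-D3(BJ)/def2-SVP in the gas phase lies 4.1 kcal/mol over the calculated value.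

What lies on the far side of the saddle point? The step carries a reaction energy of -42.5 kcal/mol in electronic energy between the separate, relaxed molecules of the two sides at ωB97M-V/def2-TZVP//B3LYP-D3(BJ)/def2-SVP in the gas phase. Does the path pause anywhere on the way? The path has a single stage.

Who pays for the climb? The electronic distortion energy of partner B at B3LYP-D3(BJ)/def2-SVP in the gas phase, 39.1 kcal/mol, is larger than that of partner A, 11.3 kcal/mol. And what do the two offer each other at that point? The calculation has an electronic interaction energy of -31.0 kcal/mol between the two distorted partners at the transition state at B3LYP-D3(BJ)/def2-SVP in the gas phase.

Any talk of charge needs a definition. By bond order is meant the Wiberg bond order in the IAO basis, by charge the IAO charge, at B3LYP-D3(BJ)/def2-SVP. Does charge cross between the partners, and in which direction? Partner A has given up 0.30 e of charge at the transition state, and partner B has taken up 0.30 e of charge at the transition state. Which pairing of frontier orbitals stands closer? The gap from the HOMO of partner B to the LUMO of partner A at B3LYP-D3(BJ)/def2-SVP, 7.8 eV, is larger than the gap from the HOMO of partner A to the LUMO of partner B at B3LYP-D3(BJ)/def2-SVP, 6.5 eV. Atom by atom, the carbon that takes the hydrogen has -0.06 e on C1 at the reactant end of the path and 0.12 e on C1 at the transition state. For boron the pair is 0.39 e on B6 at the reactant end of the path and 0.31 e on B6 at the transition state.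

Now the lengths, which can be checked one bond at a time. H6 begins on boron, with B6-H6 measuring 1.20 Å at the reactant end of the path. The optimised saddle point has B6-H6 measuring 1.26 Å at the transition state. The forecast of 1.35 Å for B6-H6 is 0.09 Å longer than the calculated value and counts as a hit.

What about the bond that H6 is heading for? Its final value is C1-H6 measuring 1.10 Å at the product end of the path. At the saddle point the calculation has C1-H6 measuring 1.71 Å at the transition state. The forecast of 1.55 Å for C1-H6 is 0.16 Å shorter than the calculated value.

One question remains: how far has each bond come at the saddle point? The structure there carries a bond order of 0.61 for C5-B6, a bond order of 0.18 for C1-H6 and a bond order of 0.69 for B6-H6. Beside them stands a bond order of 2.12 for C5-C1. Set against the two ends of the path, C5-B6 has covered 60% of the way to its product bond order; C1-H6 has covered 19% of the way to its product bond order; B6-H6 has covered 28% of the way to its product bond order. On average the three forming and breaking bonds stand at 35% of their change in bond order, with a synchronicity of 0.66 at the transition state. The blind forecast that the transition state would be central does not hold: this is an early transition state.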